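Two bonds have to be made in `CC[C:3](C)=[C:8]=O.O=[C:7]=[CH:6]C(F)(F)F>>CC[C@:3]1(C)[C:8](=O)[C@@H:6](C(F)(F)F)[C:7]1=O`: C3-C7 and C8-C6. C3-C7 joins the carbon that carries the ethyl and methyl groups in `CC[C:3](C)=[C:8]=O` to the carbonyl carbon of `O=[C:7]=[CH:6]C(F)(F)F`. C8-C6 joins the carbonyl carbon of `CC[C:3](C)=[C:8]=O` to the carbon that carries the trifluoromethyl group and the hydrogen in `O=[C:7]=[CH:6]C(F)(F)F`. No bond breaks outright as drawn. C3-C8 drops to a single bond, and C6-C7 drops to a single bond, while the carbon-oxygen double bonds at C7 and C8 stand on both sides of the arrow. Read around the product `CC[C@:3]1(C)[C:8](=O)[C@@H:6](C(F)(F)F)[C:7]1=O`, the atoms run C3, C8, C6, C7 and back to C3. This is a four-membered ring in which C7 and C8 are separated by C3 on one side and by C6 on the other. Both C3 and C6 are drawn as stereocentres. The step drawn here, read from left to right, is a [2+2] cycloaddition of two ketenes to a cyclobutane-1,3-dione.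

The saddle point and the minima on both sides were optimised at B3LYP-D3(BJ)/def2-SVP in the gas phase; B3LYP-D3(BJ)/6-31G(d) and M06-2X/6-311+G(d,p) enter as single points on those geometries. The structures leave the energies open. How high does this saddle point lie at the level of its own geometry? What does each further level give for it? How far does each of those numbers stand from the first?

As for the energies, unless something else is named, an energy here is an electronic energy at B3LYP-D3(BJ)/def2-SVP in the gas phase, and a barrier is counted from the separated molecules. The climb to the saddle point comes out as a barrier of 8.7 kcal/mol in electronic energy above the separated molecules at B3LYP-D3(BJ)/def2-SVP in the gas phase. A change of basis set alone gives a barrier of 8.2 kcal/mol in electronic energy above the separated molecules at B3LYP-D3(BJ)/6-31G(d)//B3LYP-D3(BJ)/def2-SVP in the gas phase. A change of both density functional and basis set gives a barrier of 11.0 kcal/mol in electronic energy above the separated molecules at M06-2X/6-311+G(d,p)//B3LYP-D3(BJ)/def2-SVP in the gas phase.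

What separates the two sides of the step in energy? For the whole step the calculation arrives at a -30.6 kcal/mol reaction energy in electronic energy between the separate, relaxed molecules of the two sides at B3LYP-D3(BJ)/def2-SVP in the gas phase. The single point with the other basis set delivers a -31.8 kcal/mol reaction energy in electronic energy between the separate, relaxed molecules of the two sides at B3LYP-D3(BJ)/6-31G(d)//B3LYP-D3(BJ)/def2-SVP in the gas phase. The single point with both exchanged delivers a -28.8 kcal/mol reaction energy in electronic energy between the separate, relaxed molecules of the two sides at M06-2X/6-311+G(d,p)//B3LYP-D3(BJ)/def2-SVP in the gas phase.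

How far does each single point stand from the barrier at the level of the geometry? For the change of basis set, set against B3LYP-D3(BJ)/def2-SVP, B3LYP-D3(BJ)/6-31G(d)//B3LYP-D3(BJ)/def2-SVP moves the barrier, counted from the separated molecules, by 0.5 kcal/mol, which counts as about the same, both in electronic energy in the gas phase. For the change of both, set against B3LYP-D3(BJ)/def2-SVP, M06-2X/6-311+G(d,p)//B3LYP-D3(BJ)/def2-SVP raises the barrier, counted from the separated molecules, by 2.4 kcal/mol, both in electronic energy in the gas phase.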